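What was in view before any calculation? The forecaster could see the structures and the bonds that change, and it could see none of the numbers. The step as drawn is `c1(cccc(C(O)=O)n1)C[N:7](Cc1cccc(C(=O)O)n1)[C@H](C(O)=O)C.O=C([CH2:4][Cl:1])NC>>c1(C(O)=O)nc(ccc1)C[N+:7](Cc1cccc(C(=O)O)n1)([C@H](C(O)=O)C)[CH2:4]C(NC)=O.[Cl-:1]`. In kind, the step is a displacement of halide from an alkyl halide by a tertiary amine. The substrate carries N7, and the chloroacetamide carries C4 and Cl1. N7-C4 forms and C4-Cl1 breaks. What has to be known is how high the barrier stands and how long these two bonds are at the transition state.

The forecaster reasoned that charge separation between two neutral partners should raise the barrier. It argued that the heavy substitution on N7 would hamper approach to C4 from the back. It thought the arms on N7 would make a weaker nucleophile than a simple trialkylamine. The forecaster expected the amide carbonyl to activate C4. It expected the three carboxylic acid groups and the amide nitrogen-hydrogen group to gather around the departing chloride and lower the barrier. From these effects the forecaster inferred a figure for the barrier. It expected those contacts with chloride to let C4-Cl1 stretch readily. It expected the substitution on N7 to keep N7-C4 somewhat longer than in an unhindered case.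

So what does the calculation say, and on what footing? Both energies and geometries were taken from a neural network potential, OrbMol v2. On the energies, the scale is gas-phase electronic energy, from the partners' complex, unless noted. For this step the calculation finds a barrier of 37.6 kcal/mol. The blind forecast of 24.0 kcal/mol for the barrier lay 13.6 kcal/mol too low. The path was followed from a single starting conformer.

How much of each bond is present at the saddle point? Bond orders (Wiberg) and charges come from GFN2-xTB. The computed structure shows N7-C4 with a bond order of 0.40 at the transition state, beside C4-Cl1 with a bond order of 0.46.

Now the lengths, and the forming bond comes up for inspection. The product has an N7-C4 distance of 1.52 Å in the path's last minimum. The saddle point has an N7-C4 length of 2.03 Å at the transition state. The forecast of 2.00 Å for N7-C4 was 0.03 Å too short.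

And the breaking bond? The reactant side shows C4-Cl1 measuring 1.79 Å at the reactant end. In the computed saddle point there is C4-Cl1 measuring 2.43 Å in the transition structure. On this bond, the forecast of 2.38 Å for C4-Cl1 turned out 0.05 Å too short. The potential was trained to match ωB97M-V with def2-TZVPD.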